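How far along its path does the saddle point of this step lie, and does this step go with the others of its class?

Let us begin at the reactant end of the path, before any bond has started to change, and read the reaction as drawn: `C[C:4]#[N+:6][CH2-:5].C/[N:2]=[CH:1]/CC(F)F>>C[C:4]1=[N:6][CH2:5][N:2](C)[C@@H:1]1CC(F)F`. As drawn, from left to right, this step is a 1,3-dipolar cycloaddition of a nitrile ylide to an imine.

Two molecules stand on the left. In the first, `C[C:4]#[N+:6][CH2-:5]`, the reacting atoms are C4, N6 and C5, bonded in that order. C4 carries a methyl group and is joined to N6 by a triple bond. N6 bears a formal positive charge. C5 is a methylene end, and it bears a formal negative charge. The two charges sit on neighbouring atoms, so the molecule as a whole is neutral.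

In the second molecule, `C/[N:2]=[CH:1]/CC(F)F`, a double bond joins C1 and N2. N2 carries a methyl group. C1 carries one hydrogen and a methylene carbon, and that methylene carbon in turn carries a difluoromethyl group. No reacting atom bears a fluorine.

On the right stands one molecule, `C[C:4]1=[N:6][CH2:5][N:2](C)[C@@H:1]1CC(F)F`. It holds a five-membered ring, and C4, N6, C5, N2 and C1 are its ring atoms, in that order. Two bonds form to close it. C4-C1 forms, a new carbon-carbon bond between the methyl-bearing end of the three-atom chain and the carbon of the imine. C5-N2 forms, a new carbon-nitrogen bond between the methylene end and the imine nitrogen. C1-N2 drops to a single bond.

Now read the groups again in the ring. C4 still carries its methyl group and is joined to N6 by a double bond. C5 is a methylene carbon set between N6 and N2, and the formal charges are gone. N2 still carries its methyl group and is now bonded to three carbons. C1 holds its hydrogen and its fluorinated side chain, and with C4 and N2 as its other two neighbours it is a stereocentre as drawn.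

The two bonds to watch along the path are C4-C1 and C5-N2.

A bond's progress is the share made of its change in Wiberg bond order from end to end of the path; the energies, electronic, in the gas phase, at B3LYP-D3(BJ)/def2-SVP, count from the complex of the two partners. 7.9 kcal/mol is the barrier, -57.1 kcal/mol the reaction energy. The saddle point in numbers: C4-C1 2.23 Å (bond order 0.31) and C5-N2 2.45 Å (bond order 0.22). 27%: so far, on the mean, the two forming bonds have come at the saddle point; over 31 steps of the class, computed alike, the median is 26%, and the middle eight tenths run from 25% to 27%: this step lies at the upper edge of that span, within a point of its end. These steps split at their median reaction energy, -57.1 kcal/mol: the more downhill half has its saddle points at a median of 26%, the other half at 27%: within a point of each other: in this class the two halves do not part; this step is of the more downhill half. Its class beside two others computed alike, in the order of their median reaction energies; each gives that median and the median of how far the bonds have come at the saddle points: this step's class, 31 steps: -57.1 kcal/mol, 26%; a rearrangement of an isocyanide to a nitrile, 195 steps: -19.3 kcal/mol, 61%; a four-electron ring opening of a 1-azetine, 330 steps: -6.0 kcal/mol, 47%. Eight of ten or more of the steps of this step's class keep within one point of its median; allow for as much on a next step of the class.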